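Take the three reacting carbons and you will find nitrogen on each of them: `[H]/N=[C:7](/C)[C:5](=[C:1](N)N)[NH2:3]>>[H]/N=[C:7](/C)[C:1](N)(N)[C-:5]=[NH2+:3]`. This step is classed by the bonds that change in it: a carbon-carbon bond forms, a carbon-carbon bond breaks, a carbon-nitrogen single bond becomes a double bond and a carbon-carbon double bond becomes a single bond; the other members are steps that start from one molecule, taken from a public data set and computed anew, that share this pattern. Membership goes by the changing bonds and by which of them share an atom, not by what else the molecule bears; the largest member has 10 non-hydrogen atoms.

What are you looking at in the reactant? It is a neutral, open-chain alkene, with its double bond between C1 and C5. C1 carries two amino groups. C5 carries one amino group, through N3, and has C7 as its third neighbour. C7 is an imine carbon: it has a methyl group and a double bond to a nitrogen that bears one hydrogen. All four positions on the alkene are taken, three by amino groups and one by the imine carbon.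

Which bonds change, and between which atoms? C1-C7 forms and C5-C7 breaks, and the imine carbon ends up on the other alkene carbon. C5-N3 rises to a double bond, and C5-C1 drops to a single bond. At the saddle point, C1, C5 and C7 form a three-membered ring, with N3 outside it.

And what is new in the product? C1 has four single bonds, to C5, C7 and its two amino groups. C5 has two neighbours, C1 and N3, and a formal negative charge. N3, with its two hydrogens, has a formal positive charge.

Both barriers count from the minimum at the reactant end of the path, at B3LYP-D3(BJ)/def2-SVP in the gas phase, with geometries and harmonic frequencies of that level; in this class one molecule passes through the saddle point. Zero-point energy is what a molecule's vibrations keep at absolute zero; a barrier takes in its change from starting point to saddle point. This step's barrier goes from 64.2 kcal/mol in electronic energy to 61.4 kcal/mol with zero-point energy: by -2.8 kcal/mol. Counted over 110 of the class's steps, the correction has a median of -2.0 kcal/mol; the middle four fifths reach from -2.6 kcal/mol to -1.6 kcal/mol; the step told here lies under that range. With only the electronic barrier of a further step in hand: take off 2.0 kcal/mol, keep 0.6 kcal/mol as margin; at least four of five counted steps lay inside. 64.2 kcal/mol less 2.0 kcal/mol leaves 62.2 kcal/mol; computed: 61.4 kcal/mol; the gap, 0.8 kcal/mol, lies outside the margin.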